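Here is the step, and you begin with the groups around its reacting atoms: `C[CH2:9][C@H:3](C=O)[N+:5](C)(C)[O-:7]>>C/[CH:9]=[CH:3]/C=O.C[N:5](C)[OH:7]`. As drawn, from left to right, this step is a Cope elimination. What sits on those atoms? C3 carries an aldehyde group and the nitrogen N5, and it is a stereocentre as drawn. N5 bears two methyl groups and a formal positive charge, and its oxygen O7 bears a formal negative charge. Next door, C9 carries a methyl group and the hydrogen H9. The reactant is a single molecule, an amine oxide. What do you find on the product side? Two uncharged molecules: an unsaturated aldehyde, drawn trans about C9-C3, and a hydroxylamine. Which bonds are gone? C3-N5 breaks, which parts the two product molecules, and H9-C9 breaks. Which bond is new? H9-O7 forms, giving the hydroxylamine its hydroxyl group. And between the two carbons? C9-C3 rises to a double bond, and the stereocentre at C3 is gone. The class is one in which one molecule becomes two; the two reaction energies told here are taken between the separate, relaxed molecules of the two sides, as the product side's energy less the reactant side's; a single level serves throughout, B3LYP-D3(BJ)/def2-SVP in the gas phase, for geometries and harmonic frequencies too; 298.15 K, every species an ideal gas at 1 atm. The correction of this step is -16.3 kcal/mol: its reaction energy is -1.7 kcal/mol in electronic energy and -18.0 kcal/mol in free energy. One molecule ends as two, so vibration has turned into free motion: the entropy term alone comes to -13.6 kcal/mol; the remaining -2.7 kcal/mol of the correction comes from zero-point energy and thermal enthalpy. Over all 8,144 computed steps in which one molecule becomes two, whatever their class, none larger than 24 non-hydrogen atoms, the corrections have their median at -15.1 kcal/mol; -17.1 kcal/mol to -13.3 kcal/mol holds four in five; a step of an unknown class can go by this: take 15.1 kcal/mol off its electronic reaction energy, give or take 2.0 kcal/mol. That margin comes from the steps counted, most of which lose a small molecule, and does not hold for every class: many steps that split a molecule take off about 18 kcal/mol. Counting this class alone, 66 steps give a median correction of -17.1 kcal/mol, four in five between -18.4 kcal/mol and -16.2 kcal/mol; this step lies inside that range. Knowing the class sharpens the estimate: take 17.1 kcal/mol off the electronic reaction energy of a further step to reach the one in free energy, margin 1.3 kcal/mol, that range's farthest reach from its median; neither margin says how accurate a reaction energy is at this level: each measures the spread of the correction. Here the rule by the count of molecules yields -16.8 kcal/mol and the calculation -18.0 kcal/mol: a gap of 1.2 kcal/mol, inside that rule's margin of 2.0 kcal/mol. By the class's median, -1.7 kcal/mol less 17.1 kcal/mol, the estimate for this step is -18.8 kcal/mol: a gap of 0.8 kcal/mol to the computed -18.0 kcal/mol, inside the class's margin of 1.3 kcal/mol; of the two the class's rule lands nearer.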